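`[H]/N=[C:2](N)\[N+:5](C(C)=O)=[C-:1]\[H]`

Look at the bonds before anything else. C2-C1 forms and C2-N5 breaks, and these are the only two bonds that change. The reactant is `[H]/N=[C:2](N)\[N+:5](C(C)=O)=[C-:1]\[H]`. Read it slowly with me. N5 carries a formal positive charge and three neighbours: the acetyl group, the carbon C2, and the carbon C1, to which it is drawn with a double bond. C1 carries a formal negative charge and one hydrogen. C2 bears an amino group and an imine nitrogen with its own hydrogen.

What does the step do with this? The whole group built on C2 leaves N5 and arrives at the neighbouring atom C1. The product is `[H]/N=[C:2](N)\[CH:1]=[N:5]\C(C)=O`. Here the formal charges are gone, C1 holds its hydrogen and C2, and N5 keeps the acetyl group and the double bond to C1. The complete change reads `[H]/N=[C:2](N)\[N+:5](C(C)=O)=[C-:1]\[H]>>[H]/N=[C:2](N)\[CH:1]=[N:5]\C(C)=O`.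

Where were the geometries found? The saddle point and the minima on both sides of it were optimised at B3LYP-D3(BJ)/def2-SVP in the gas phase. The other two levels are single points on those same geometries.

Now you can put the open questions. How high is the barrier for moving C2 across? How does that number differ when these geometries are evaluated at another level? You need a convention before any energy: unless something else is named, an energy here is an electronic energy at B3LYP-D3(BJ)/def2-SVP in the gas phase, and a barrier is counted from the minimum at the reactant end of the path.

Take the shifts before the barriers, one level after another. For the first of the two single-point levels, in electronic energy in the gas phase, the change from B3LYP-D3(BJ)/def2-SVP to M06-2X/def2-TZVP//B3LYP-D3(BJ)/def2-SVP moves the barrier, counted from the minimum at the reactant end of the path, by 0.4 kcal/mol, which counts as about the same. For the second, in electronic energy in the gas phase, the change from B3LYP-D3(BJ)/def2-SVP to ωB97M-V/def2-TZVP//B3LYP-D3(BJ)/def2-SVP raises the barrier, counted from the minimum at the reactant end of the path, by 1.2 kcal/mol.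

And the barriers themselves, in that order of levels? The calculation finds that on the geometries optimised at B3LYP-D3(BJ)/def2-SVP, the saddle point's and those of the minima on both sides, the barrier in electronic energy above the minimum at the reactant end of the path in the gas phase comes to 38.7 kcal/mol at B3LYP-D3(BJ)/def2-SVP, 39.1 kcal/mol at M06-2X/def2-TZVP and 39.9 kcal/mol at ωB97M-V/def2-TZVP.

What about the energy between the two ends of the path? At the geometry's own level you get a -45.4 kcal/mol reaction energy in electronic energy between the minima at the two ends of the path at B3LYP-D3(BJ)/def2-SVP in the gas phase. The next level in our order yields a -44.4 kcal/mol reaction energy in electronic energy between the minima at the two ends of the path at M06-2X/def2-TZVP//B3LYP-D3(BJ)/def2-SVP in the gas phase. The remaining level returns a -44.2 kcal/mol reaction energy in electronic energy between the minima at the two ends of the path at ωB97M-V/def2-TZVP//B3LYP-D3(BJ)/def2-SVP in the gas phase.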